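Notes to self on `NC(=O)[CH2:9][CH2:7]O>>[H][H].NC(=O)/[CH:9]=[CH:7]\O`. Start with what the drawing shows. The reactant `NC(=O)[CH2:9][CH2:7]O` is a short chain: a primary amide group, then the methylene carbon C9, then the methylene carbon C7, which carries the hydroxyl group. So C9 sits next to the amide carbonyl, and C7 sits next to oxygen. Each of the two carbons gives up one hydrogen. C9-H9 breaks, C7-H7 breaks, and H9-H7 forms as a new bond, which leaves as `[H][H]`. C9-C7 rises to a double bond, and what remains is `NC(=O)/[CH:9]=[CH:7]\O`. The four reacting atoms C9, H9, H7 and C7 make a ring of four atoms at the transition state.

Now what one would expect from the structures alone. The forecaster reasoned that the two hydrogens leave in a cramped four-atom arrangement, with both bonds from carbon to hydrogen stretched while the hydrogens approach each other, so it expected the barrier to be very high. The forecaster thought that the hydroxyl group on C7 and the amide carbonyl next to C9 would stabilise the new alkene, and that this should take something off the barrier. The forecaster pictured H7 as hydride-like and H9 as proton-like, so C7-H7 was expected to stretch ahead of the making of H9-H7. The forecaster argued that two strong bonds must go before the new one pays back, so the transition state should be late. The whole event was still expected to run in one stage.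

Conventions before any values. For the energies, barriers are counted from the minimum at the reactant end of the path; unless something else is named they are given in electronic energy, in the gas phase, at B3LYP-D3(BJ)/def2-SVP. For the bonds, bond orders are Wiberg bond orders in the IAO basis.

Now walk the path from the reactant end. The thing to look at near the start of the stretch is how close the two hydrogens stand and what each carbon still has of its hydrogen: at 3% of the stretch of the path in which the bonds change the electronic energy at B3LYP-D3(BJ)/def2-SVP in the gas phase is 50.0 kcal/mol above the minimum at the reactant end of the path, with H9-H7 at 1.60 Å (bond order 0.00), C9-H9 at 1.13 Å (0.81), C7-H7 at 1.22 Å (0.91).

Where does the top lie? The calculation places it like this: the transition state comes at 48% of the stretch of the path in which the bonds change. On the position: the blind forecast that the transition state would be late does not hold: judged by how far the bond changes have come, the transition state is central. The climb itself comes out in the calculation as a 103.9 kcal/mol barrier in electronic energy above the minimum at the reactant end of the path at B3LYP-D3(BJ)/def2-SVP in the gas phase. A single-point check on the same geometry gives a 108.2 kcal/mol barrier in electronic energy above the minimum at the reactant end of the path at ωB97M-V/def2-TZVP//B3LYP-D3(BJ)/def2-SVP in the gas phase. On the height: the blind forecast of 95.0 kcal/mol for the barrier in electronic energy above the minimum at the reactant end of the path at B3LYP-D3(BJ)/def2-SVP in the gas phase came out 8.9 kcal/mol too low.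

What do the three bonds look like at the top, relative to each other? The calculation says that at the transition state, C9-H9 is further along than H9-H7, and at the transition state, H9-H7 is less advanced than C7-H7. On the sequence along the path: the blind forecast that C7-H7 would change before H9-H7 along the path has the numbers leaning in its favour: they put C7-H7 ahead, though not by enough on every measure for a firm call.

Past the top, look again at the same three distances, now asking what is left between the carbons and their former hydrogens: at 78% of the stretch of the path in which the bonds change the electronic energy at B3LYP-D3(BJ)/def2-SVP in the gas phase is 79.0 kcal/mol above the minimum at the reactant end of the path, with H9-H7 at 0.82 Å (bond order 0.69), C9-H9 at 1.86 Å (0.01), C7-H7 at 1.81 Å (0.04).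

Last question, on the shape of the path as a whole: the blind forecast that the path would run in one stage holds: along the path the bonds change in one stage.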